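Start with what you can read off the drawing. Here is the trifluoroacetyl member, labels and all: `[CH:4]#[N+:9][NH-:7].C[C:5](C)=[CH:1]C(=O)C(F)(F)F>>C[C:5]1(C)[NH:7][N:9]=[CH:4][C@@H:1]1C(=O)C(F)(F)F`. Take the two partners in turn. In `[CH:4]#[N+:9][NH-:7]` you have a chain of three heavy atoms, C4, N9 and N7, with the formal positive charge on N9 and the formal negative charge on N7. In `C[C:5](C)=[CH:1]C(=O)C(F)(F)F` the double bond runs between C1 and C5. What sits on those two carbons? C5 holds two methyl groups, and C1 holds one hydrogen and the trifluoroacetyl group, whose carbonyl carbon is joined straight to C1. Two bonds form, C4-C1 and N7-C5, C1-C5 drops to a single bond, C4-N9 drops from a triple to a double bond, and a ring of five atoms closes.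

Now make the one change. The cyanomethyl member brings `C[C:5](C)=[CH:1]CC#N`: the group on C1 is a methylene carrying a cyano group, and the rest of the drawing stays as it was. The change stands on C1 itself, an atom that gains a bond.

What would you expect from these structures alone? The forecaster reasoned that the cyano group would reach the double bond through a saturated carbon, and only inductively. It reasoned that this alkene would behave much like a simple olefin. The forecaster expected the carbonyl on C1 of the other member to conjugate with the double bond and lower the alkene's empty orbital, and it expected the trifluoromethyl group to lower that orbital further. The forecaster reasoned that the approach to C5 would cancel between the members. The forecaster concluded that the trifluoroacetyl member would have the lower barrier, and it guessed a figure for the gap.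

Here the level is ωB97M-V/def2-TZVP//B3LYP-D3(BJ)/def2-SVP in the gas phase, energies are told in electronic energy and a barrier is measured from the separated molecules, save where something else is named. The blind forecast that the trifluoroacetyl member would have the lower barrier holds: the barrier in electronic energy above the separated molecules at ωB97M-V/def2-TZVP//B3LYP-D3(BJ)/def2-SVP in the gas phase for the trifluoroacetyl member, 4.3 kcal/mol, is lower than that for the cyanomethyl member, 8.5 kcal/mol. As for the width of the gap, the blind forecast of 5.0 kcal/mol for the gap by which the trifluoroacetyl member would lie below the other, both barriers taken in electronic energy above the separated molecules at ωB97M-V/def2-TZVP//B3LYP-D3(BJ)/def2-SVP in the gas phase, came out 0.8 kcal/mol too large, which counts as a hit.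

What does the change do to the barrier, then? The barrier in electronic energy above the separated molecules at ωB97M-V/def2-TZVP//B3LYP-D3(BJ)/def2-SVP in the gas phase of the trifluoroacetyl member lies 4.2 kcal/mol below that of the cyanomethyl member.

Now put the two saddle points side by side. Bond orders are Wiberg bond orders in the IAO basis and charges are IAO charges, at B3LYP-D3(BJ)/def2-SVP. The changed group stands on C1. The bond to ask about next is the one reaching that carbon: C4-C1 at the transition state of the cyanomethyl member, 2.28 Å, is shorter than that bond at the transition state of the trifluoroacetyl member, 2.42 Å. And on the other alkene carbon? N7-C5 at the transition state of the trifluoroacetyl member, 2.20 Å, is shorter than that bond at the transition state of the cyanomethyl member, 2.40 Å. Where on the path do the two saddle points stand? The transition state is early in both members.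

Next, look at the atoms themselves. At the carbon with the changed group, the charge on C1 at the transition state of the cyanomethyl member, -0.17 e, is more positive than that at the transition state of the trifluoroacetyl member, -0.25 e. Across the double bond, the charge on C5 at the transition state of the trifluoroacetyl member, 0.11 e, is more positive than that at the transition state of the cyanomethyl member, 0.05 e. At the end of the small partner that meets C1, the charge on C4 at the transition state of the cyanomethyl member, -0.15 e, is more negative than that at the transition state of the trifluoroacetyl member, -0.10 e.

Where does the step end? The reaction energy in electronic energy between the separate, relaxed molecules of the two sides at ωB97M-V/def2-TZVP//B3LYP-D3(BJ)/def2-SVP in the gas phase for the cyanomethyl member, -68.9 kcal/mol, is lower than that for the trifluoroacetyl member, -63.0 kcal/mol. And the barriers at the level used for the geometries? The barrier in electronic energy above the separated molecules at B3LYP-D3(BJ)/def2-SVP in the gas phase for the trifluoroacetyl member, 0.8 kcal/mol, is lower than that for the cyanomethyl member, 4.7 kcal/mol.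

Back to the saddle points: does the C4-C1 distance go along with the barrier in this pair?

In this pair the lower barrier in electronic energy above the separated molecules at ωB97M-V/def2-TZVP//B3LYP-D3(BJ)/def2-SVP in the gas phase goes with the longer C4-C1 distance at the transition state.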